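Look first at what sits on the reacting atoms. In `C[C:1]#[N+:3][CH2-:5]` a methyl group stands on C1, N3 carries the formal positive charge, and C5 is a methylene end with the formal negative charge. In `FC(F)(F)[C:7]#[CH:2]` the trifluoromethyl group stands on C7, and C2 bears only a hydrogen. What has to happen to reach `C[C:1]1=[N:3][CH2:5][C:7](C(F)(F)F)=[CH:2]1`? C1-C2 forms and C5-C7 forms, and so a ring closes. Count the product ring as drawn and you find five atoms. The formal charges are gone in the product.

How high would you put the climb from the structures alone? The forecaster reasoned that the ylide has a high-lying occupied orbital that should donate into the empty orbital of the alkyne. It thought that the trifluoromethyl group would bring that empty orbital down. The forecaster judged the pair strongly matched and expected an easy passage over the saddle point. For the reaction energy, the forecaster argued that pi bonds would be traded for carbon-carbon sigma bonds. It reasoned that the formal charges would be cancelled and that a conjugated ring should form, so a large release of energy was expected.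

Now you need an energy, and with it a convention: unless something else is named, an energy here is an electronic energy at ωB97M-V/def2-TZVP on geometries from B3LYP-D3(BJ)/def2-SVP in the gas phase, and a barrier is counted from the separated molecules. In that convention the saddle point stands at a barrier of 1.1 kcal/mol in electronic energy above the separated molecules at ωB97M-V/def2-TZVP//B3LYP-D3(BJ)/def2-SVP in the gas phase. On the height of the climb, the blind forecast of 6.0 kcal/mol for the barrier in electronic energy above the separated molecules at ωB97M-V/def2-TZVP//B3LYP-D3(BJ)/def2-SVP in the gas phase came out 4.9 kcal/mol too high. The blind forecast of -78.0 kcal/mol for the reaction energy in electronic energy between the separate, relaxed molecules of the two sides at ωB97M-V/def2-TZVP//B3LYP-D3(BJ)/def2-SVP in the gas phase came out 26.4 kcal/mol too high.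

Which other values belong to this one saddle point? Keep the geometries and change the level: with the saddle point and the minima on both sides kept as optimised at B3LYP-D3(BJ)/def2-SVP, the barrier in electronic energy above the separated molecules in the gas phase comes to -1.6 kcal/mol at B3LYP-D3(BJ)/def2-SVP, 0.3 kcal/mol at B3LYP-D3(BJ)/def2-TZVP, -0.8 kcal/mol at PBE0-D3(BJ)/def2-TZVP and 1.1 kcal/mol at ωB97M-V/def2-TZVP. Against the geometry's own level, going from B3LYP-D3(BJ)/def2-SVP to B3LYP-D3(BJ)/def2-TZVP//B3LYP-D3(BJ)/def2-SVP, in electronic energy in the gas phase, raises the barrier, counted from the separated molecules, by 2.0 kcal/mol. With the other functional, going from B3LYP-D3(BJ)/def2-SVP to PBE0-D3(BJ)/def2-TZVP//B3LYP-D3(BJ)/def2-SVP, in electronic energy in the gas phase, moves the barrier, counted from the separated molecules, by 0.8 kcal/mol, which counts as about the same.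

What does a surrounding medium do? For acetonitrile, going from the gas phase to a conductor-like polarizable continuum model of acetonitrile at B3LYP-D3(BJ)/def2-SVP, in electronic energy, moves the barrier, counted from the separated molecules, by 0.9 kcal/mol, which counts as about the same, and going from the gas phase to the SMD (solvation model based on density) continuum model of acetonitrile at B3LYP-D3(BJ)/def2-SVP, in electronic energy, moves the barrier, counted from the separated molecules, by 0.7 kcal/mol, which counts as about the same. For toluene, going from the gas phase to a conductor-like polarizable continuum model of toluene at B3LYP-D3(BJ)/def2-SVP, in electronic energy, moves the barrier, counted from the separated molecules, by 0.5 kcal/mol, which counts as about the same, and going from the gas phase to the SMD (solvation model based on density) continuum model of toluene at B3LYP-D3(BJ)/def2-SVP, in electronic energy, moves the barrier, counted from the separated molecules, by 0.5 kcal/mol, which counts as about the same.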